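Notes on one saddle point, for later use. Start with the reacting atoms as drawn. In `[CH2:9]=[S+:5][O-:6]` the carbon end, C9, is a plain methylene doubly bonded to S5; S5 carries the formal positive charge, and O6 on it carries the formal negative charge. In `C[C:7]#[C:1]OC` the triple bond C1-C7 has a methoxy group on C1 and a methyl group on C7.

The step as drawn: `[CH2:9]=[S+:5][O-:6].CO[C:1]#[C:7]C>>CO[C:1]1=[C:7](C)[O:6][S:5][CH2:9]1`.

Reading it atom by atom, the methylene carbon C9 joins the methoxy-bearing C1, and O6 joins the methyl-bearing C7. Two bonds form, C9-C1 and O6-C7, and the product is a ring of five atoms, with S5 between C9 and O6. C9-S5 drops to a single bond. C1-C7 is drawn triple on the left and double in the ring.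

The step drawn here, read from left to right, is a 1,3-dipolar cycloaddition of a sulfine (a thiocarbonyl oxide) to an alkyne.

What I want to pin down is what number to write beside this one saddle point. How high does it come out? How much of that number belongs to the choice of level? Does a surrounding medium move it? And where does the path end?

First the convention: the setting, unless another is named: electronic energy, ωB97M-V/def2-TZVP//B3LYP-D3(BJ)/def2-SVP, the gas phase, with a barrier measured from the separated molecules. The calculation puts the saddle point at a barrier of 21.5 kcal/mol above the separated molecules, in electronic energy at ωB97M-V/def2-TZVP//B3LYP-D3(BJ)/def2-SVP in the gas phase.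

Now the geometries stay put and only the level varies. With the saddle point and the minima on both sides kept as optimised at B3LYP-D3(BJ)/def2-SVP, the barrier in electronic energy above the separated molecules in the gas phase comes to 11.6 kcal/mol at B3LYP-D3(BJ)/def2-SVP, 14.9 kcal/mol at M06-2X/6-31G(d), 11.4 kcal/mol at PBE0-D3(BJ)/def2-SVP, 18.1 kcal/mol at ωB97X-D/6-311+G(d,p) and 21.5 kcal/mol at ωB97M-V/def2-TZVP.

The geometries come from one level, and the others can each be held against it, one at a time. Set against B3LYP-D3(BJ)/def2-SVP, M06-2X/6-31G(d)//B3LYP-D3(BJ)/def2-SVP raises the barrier, counted from the separated molecules, by 3.3 kcal/mol; both barriers are in electronic energy in the gas phase. In the second comparison, set against B3LYP-D3(BJ)/def2-SVP, PBE0-D3(BJ)/def2-SVP//B3LYP-D3(BJ)/def2-SVP moves the barrier, counted from the separated molecules, by 0.2 kcal/mol: the two values count as about the same; both barriers are in electronic energy in the gas phase. And in the third, set against B3LYP-D3(BJ)/def2-SVP, ωB97X-D/6-311+G(d,p)//B3LYP-D3(BJ)/def2-SVP raises the barrier, counted from the separated molecules, by 6.5 kcal/mol; both barriers are in electronic energy in the gas phase.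

Last comes the medium: two solvents, each treated in two ways. The barrier, counted from the separated molecules, rises by 2.9 kcal/mol on the way from the gas phase into a conductor-like polarizable continuum model of acetonitrile, at B3LYP-D3(BJ)/def2-SVP, in electronic energy. Keeping that solvent and swapping the treatment, the barrier, counted from the separated molecules, rises by 1.8 kcal/mol on the way from the gas phase into the SMD (solvation model based on density) continuum model of acetonitrile, at B3LYP-D3(BJ)/def2-SVP, in electronic energy. Now the other solvent. The barrier, counted from the separated molecules, rises by 1.6 kcal/mol on the way from the gas phase into a conductor-like polarizable continuum model of toluene, at B3LYP-D3(BJ)/def2-SVP, in electronic energy. Keeping that solvent and swapping the treatment again, the barrier, counted from the separated molecules, moves by 0.6 kcal/mol on the way from the gas phase into the SMD (solvation model based on density) continuum model of toluene, at B3LYP-D3(BJ)/def2-SVP, in electronic energy: the two values count as about the same.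

Where does the step lead? The drawn ring is the end of the path.

The step has a reaction energy of -59.3 kcal/mol between the minima at the two ends of the path, in electronic energy at B3LYP-D3(BJ)/def2-SVP in the gas phase.

The ring closure shows a reaction energy of -50.7 kcal/mol between the minima at the two ends of the path, in electronic energy at ωB97M-V/def2-TZVP//B3LYP-D3(BJ)/def2-SVP in the gas phase.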